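`COCc1ccc[n:3][c:1]1[N:9]=[N+:8]=[N-:7]>>COCc1ccc[n:3]2[c:1]1[n:9][n:8][n:7]2`

`C[Si](C)(C)Cc1ccc[n:3][c:1]1[N:9]=[N+:8]=[N-:7]>>C[Si](C)(C)Cc1ccc[n:3]2[c:1]1[n:9][n:8][n:7]2`

The two reactions shown share their class: either one, taken from left to right as drawn, is an azide-tetrazole ring closure.

The single change between the two structures lies in one group: the methoxymethyl member carries a methoxymethyl group where the (trimethylsilyl)methyl member carries a (trimethylsilyl)methyl group. On the left-hand side of each reaction stands a pyridine ring with the ring nitrogen N3 and, on the neighbouring ring carbon C1, an azide chain bonded through N9 and running on through N8 to the terminal N7. The chain is drawn with a positive formal charge on N8 and a negative one on N7. On the right-hand side stands a bicyclic molecule without formal charges. It has one bond that the left-hand side lacks, N3-N7, and no bond is gone. This new bond closes a five-membered tetrazole ring of N3, C1, N9, N8 and N7, and the two rings of the product share the atoms N3 and C1. The changed group stands on none of the atoms whose bonds change: on both sides of each reaction, its methylene carbon is bonded to the ring carbon next to C1.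

What is compared throughout is the electronic reaction energy in the gas phase; a reaction energy is, for both members, the difference between the reactant and the product, each at its lowest located minimum, left-hand side subtracted from right-hand side; lower means further towards the negative; at 1.0 kcal/mol or less apart, two reaction energies are too close to call; at neither level is a structure relaxed again: reactants and products stand as optimised at B3LYP-D3(BJ)/def2-SVP.

At B3LYP/def2-SVP the methoxymethyl member shows a reaction energy of 0.6 kcal/mol, the (trimethylsilyl)methyl member one of -0.5 kcal/mol; the difference comes to 1.1 kcal/mol, and the lower value belongs to the (trimethylsilyl)methyl member.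

At B3LYP-D3(BJ)/def2-SVP the reaction energy of the methoxymethyl member is 0.1 kcal/mol and that of the (trimethylsilyl)methyl member -0.9 kcal/mol: too close to call, the difference being 1.0 kcal/mol.

On paper, the (trimethylsilyl)methyl member's reaction forwards and the methoxymethyl member's backwards add up to an exchange, whose energy is the (trimethylsilyl)methyl member's reaction energy less the methoxymethyl member's.

The methoxymethyl member's reaction energy shifts by -0.5 kcal/mol between B3LYP/def2-SVP and B3LYP-D3(BJ)/def2-SVP; the (trimethylsilyl)methyl member's shifts by -0.4 kcal/mol; the difference between the two changes by 0.1 kcal/mol, from -1.1 kcal/mol to -1.0 kcal/mol.

For this class the count runs over 447 pairs, which draw on 391 reactions: the median sizes are 0.7 kcal/mol for the shift of a reaction energy and 0.1 kcal/mol for the change of a difference; in eight pairs out of ten the change stays at 0.1 kcal/mol or less; of 166 pairs with a lower member at B3LYP/def2-SVP, that member is still the lower at B3LYP-D3(BJ)/def2-SVP in 159, the other one in none, and the call is too close in 7; this pair is one of the pairs counted for the class.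

In the case of one more pair from this class, take the difference as it stands at B3LYP/def2-SVP and use that value at B3LYP-D3(BJ)/def2-SVP: eight pairs out of ten stay within 0.1 kcal/mol; in 159 of the 166 ranked pairs the lower member stays the same; one reaction energy alone shifts by 0.7 kcal/mol in the median, at least double the 0.1 kcal/mol of a difference; the accuracy of either level is not what these counts test.

This pair's own difference changes by 0.1 kcal/mol between the two settings, within the rule's 0.1 kcal/mol; at B3LYP/def2-SVP the lower reaction energy belongs to the (trimethylsilyl)methyl member; at B3LYP-D3(BJ)/def2-SVP the call is too close.

How often such an estimate holds was counted on some computed cases of the class; for further cases it may hold less often.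

With the geometries unchanged, a better level, ωB97M-V/def2-TZVP, gives reaction energies of -5.8 kcal/mol for the methoxymethyl member and -6.6 kcal/mol for the (trimethylsilyl)methyl member. In electronic energy the step for the methoxymethyl member is therefore downhill, not uphill.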